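`O=[C:5]=[CH:6]Cl.FC(F)[CH:9]=[O:2]>>O=[C:5]1[C@H:6](Cl)[C@@H:9](C(F)F)[O:2]1`

`O=[C:5]=[CH:6]Cl.FC(F)(F)c1cccc([CH:9]=[O:2])c1>>O=[C:5]1[C@H:6](Cl)[C@@H:9](c2cccc(C(F)(F)F)c2)[O:2]1`

Taken from left to right as drawn, the one reaction is a [2+2] cycloaddition of a ketene with a carbonyl compound to a beta-lactone and so is the other.

Common to the difluoromethyl member and the 3-(trifluoromethyl)phenyl member is the ketene on the left-hand side, `O=[C:5]=[CH:6]Cl`, in which C6 carries the chlorine and a hydrogen and is doubly bonded to C5. Its partner on that side is in each case an aldehyde, with C9 doubly bonded to O2. In the difluoromethyl member this aldehyde is `FC(F)[CH:9]=[O:2]`; in the 3-(trifluoromethyl)phenyl member it is `FC(F)(F)c1cccc([CH:9]=[O:2])c1`. The right-hand side of each reaction is a single molecule, a beta-lactone: `O=[C:5]1[C@H:6](Cl)[C@@H:9](C(F)F)[O:2]1` in the difluoromethyl member and `O=[C:5]1[C@H:6](Cl)[C@@H:9](c2cccc(C(F)(F)F)c2)[O:2]1` in the 3-(trifluoromethyl)phenyl member. Its four-membered ring consists of C5, C6, C9 and O2. In both members, C6-C9 forms between the chlorine-bearing carbon of the ketene and the aldehyde carbon, and C5-O2 forms between the central carbon of the ketene and the aldehyde oxygen. The C6-C5 bond drops to a single bond, and the C9-O2 bond drops to a single bond.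

The one group changed between the members is the substituent on C9. In the difluoromethyl member it is the difluoromethyl group. In the 3-(trifluoromethyl)phenyl member it is a benzene ring joined to C9 through one ring carbon, with the trifluoromethyl group further off at the ring position numbered three. On both sides of each reaction, this substituent stands directly on C9, one of the atoms whose bonds change.

The four numbers rest on the structures optimised at B3LYP-D3(BJ)/def2-SVP; lower means more negative or less positive, and a lower member is named only where the two differ by more than 1.0 kcal/mol; what is compared throughout is the electronic reaction energy in the gas phase; a reaction energy is, for both members, the difference between the separate, relaxed molecules of the two sides, left-hand side subtracted from right-hand side.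

At B3LYP-D3(BJ)/def2-SVP the difluoromethyl member shows a reaction energy of -41.8 kcal/mol, the 3-(trifluoromethyl)phenyl member one of -33.1 kcal/mol: the difluoromethyl member is lower in reaction energy by 8.7 kcal/mol.

The difluoromethyl member has a reaction energy of -41.6 kcal/mol at ωB97M-V/def2-TZVP, the 3-(trifluoromethyl)phenyl member one of -34.8 kcal/mol, so that the difluoromethyl member lies 6.8 kcal/mol lower.

The difference, the 3-(trifluoromethyl)phenyl member's reaction energy less the difluoromethyl member's, is what a formal exchange would cost or give: the 3-(trifluoromethyl)phenyl member's reaction forwards together with the difluoromethyl member's backwards.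

On going from B3LYP-D3(BJ)/def2-SVP to ωB97M-V/def2-TZVP the reaction energy of the difluoromethyl member shifts by +0.2 kcal/mol, the one of the 3-(trifluoromethyl)phenyl member by -1.7 kcal/mol; the difference between the two changes by 1.9 kcal/mol, from +8.7 kcal/mol to +6.8 kcal/mol.

For this class the count runs over 461 pairs, which draw on 357 reactions: 0.4 kcal/mol is the median size of a difference's change, 0.8 kcal/mol that of a reaction energy's shift; in eight pairs out of ten the change is 0.9 kcal/mol or less; for the 393 pairs that can be ranked at B3LYP-D3(BJ)/def2-SVP, the ranking at ωB97M-V/def2-TZVP is the same in 382, reversed in none and too close to call in 11; that count includes this pair.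

Looking ahead to the next pair of this class, estimate the difference at ωB97M-V/def2-TZVP by the one at B3LYP-D3(BJ)/def2-SVP; eight times out of ten the two lie within 0.9 kcal/mol; in 382 of the 393 ranked pairs the lower member stays the same; single reaction energies are shifted at least twice as much, 0.8 kcal/mol against 0.4 kcal/mol in the median; agreement between the two settings is counted; the accuracy of either level is a separate matter.

Held against that rule, this pair's difference changes by 1.9 kcal/mol, outside the rule's 0.9 kcal/mol; the difluoromethyl member stays the lower member, at B3LYP-D3(BJ)/def2-SVP and at ωB97M-V/def2-TZVP.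

How often such an estimate holds was counted on some computed cases of the class; for further cases it may hold less often.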